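Which bonds have to be made and broken in `COC(=O)[C:10]1=[CH:8][C@@H:11]2[O:6][C:3](=O)[C@H:7]1[CH:9]=[C:2]2C>>COC(=O)[c:10]1[cH:8][cH:11][c:2](C)[cH:9][cH:7]1.O=[C:3]=[O:6]`, and what barrier does the step have?

The step drawn here, read from left to right, is a retro-Diels-Alder loss of carbon dioxide from the bicyclic adduct of a 2-pyrone and an alkyne.

Two bonds have to break, C7-C3 and C11-O6, and no bond has to be made between atoms that are still apart in the reactant. That reactant is a bicycle with C7 and C11 as its bridgeheads, each carrying one hydrogen. Three bridges join them. The lactone bridge runs from C7 through the carbonyl carbon C3 and the ring oxygen O6 to C11. The second bridge is the double bond C10-C8, with the methyl ester group on C10, next to C7, and a hydrogen on C8. The third is the double bond C9-C2, with a hydrogen on C9 and the methyl group on C2, next to C11. The lactone bridge leaves as carbon dioxide, in which O6-C3 rises to a double bond. C7-C10, C7-C9, C8-C11 and C11-C2 gain double-bond character, while C10-C8 and C9-C2 give up double-bond character. The new six-membered ring is a benzene ring, with the ester group on C10 and the methyl group on C2 at opposite ring positions.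

Gas phase, electronic energies, barriers from the reactant at its lowest located minimum; the geometries come from B3LYP-D3(BJ)/def2-SVP. The barrier of this step: 15.7 kcal/mol at B3LYP-D3(BJ)/def2-SVP; 14.1 kcal/mol at B3LYP-D3(BJ)/def2-TZVP; the move, -1.6 kcal/mol. Of its class 357 steps are computed alike: for them that move has a median of -1.6 kcal/mol, and eight of ten lie between -2.0 kcal/mol and -1.3 kcal/mol: this step lies inside that span. Take the barrier at B3LYP-D3(BJ)/def2-SVP of a next step computed alike and add the median of its class; the barrier at B3LYP-D3(BJ)/def2-TZVP should lie within 0.4 kcal/mol of that: eight of ten or more of the counted steps lay inside. Taken as it is, this step's barrier at B3LYP-D3(BJ)/def2-SVP misses the one at B3LYP-D3(BJ)/def2-TZVP by 1.6 kcal/mol; once the median is added the distance is 0.0 kcal/mol (the sum: 14.1 kcal/mol): within the allowance. This step is itself among the 357 steps counted.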